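Picture what the forecaster had on the desk: two drawn molecules, the product, the bonds that change, and the level and medium at which the answer was wanted. What was missing? Every number of the calculation. You are in the same position for a moment, so look at the drawings. To fix the names: partner A is `C[C:3]1=[CH:4][CH:2]=[CH:5]C1`, which bears C2, C3, C4 and C5, and partner B is `[CH2:7]=[CH:9]C#N`, which bears C7 and C9. Partner A is a five-membered ring with a methyl group on C3. Partner B carries a cyano group on C9, and C7 is its methylene end. Two bonds form, C3-C7 and C5-C9. In the drawn structures C3-C4 drops to a single bond, C2-C5 drops to a single bond, C7-C9 drops to a single bond, and C4-C2 rises to a double bond. The product is a bicycle, and in it C3 bears four carbon neighbours.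

How did the reasoning go from there? The forecaster reasoned that the cyano group draws electron density out of the alkene, and it reasoned that C7 becomes the reactive end. It thought that C9 would be steadied by delocalisation into the nitrile, so that C5-C9 should be the longer of the new bonds. The forecaster argued that the methyl group takes up room at C3, so that C3-C7 should be stretched in its turn. The two effects were expected to cancel almost completely, and both new bonds were expected near the usual length for such an addition. The cyano side was expected to be the slightly longer one. For the barrier, the forecaster pictured a reactive cyclic diene meeting an activated partner, with the methyl group expected to add something to the height. On the place of the saddle point, the forecaster judged that the new bonds would still be long and the pi system only partly rearranged, and it concluded that the transition state should be central.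

Now to what the optimised saddle point looks like. The reacting atoms form a ring of six atoms, the arrangement is endo, and the structure has a single imaginary frequency of 451i cm-1. How long is the bond at the methyl-bearing carbon? The calculation finds C3-C7 measuring 2.13 Å at the transition state. The forecast of 2.28 Å for C3-C7 was 0.15 Å too long, which counts as a hit. And the bond at the carbon with the cyano group? Here you have C5-C9 measuring 2.33 Å. For this second distance, the forecast of 2.31 Å for C5-C9 was 0.02 Å too short, which counts as a hit.

Next you want the height of the climb, and for that you need a convention: barriers are counted from the separated molecules; unless something else is named they are given in electronic energy, in the gas phase, at ωB97X-D/def2-SVP//B3LYP-D3(BJ)/def2-SVP. Several functionals were tried on the same structures: on the geometries optimised at B3LYP-D3(BJ)/def2-SVP, the saddle point's and those of the minima on both sides, the barrier in electronic energy above the separated molecules in the gas phase comes to 9.0 kcal/mol at B3LYP-D3(BJ)/def2-SVP, 10.4 kcal/mol at M06-2X/6-31G(d), 6.3 kcal/mol at PBE0-D3(BJ)/def2-SVP, 13.9 kcal/mol at ωB97M-V/def2-TZVP and 12.5 kcal/mol at ωB97X-D/def2-SVP. The one to keep in view is a barrier in electronic energy above the separated molecules at ωB97X-D/def2-SVP//B3LYP-D3(BJ)/def2-SVP in the gas phase that comes to 12.5 kcal/mol. On that height, the blind forecast of 16.0 kcal/mol for the barrier in electronic energy above the separated molecules at ωB97X-D/def2-SVP//B3LYP-D3(BJ)/def2-SVP in the gas phase was 3.5 kcal/mol too high. Beyond the saddle point the products lie at a reaction energy of -35.0 kcal/mol in electronic energy between the separate, relaxed molecules of the two sides at ωB97X-D/def2-SVP//B3LYP-D3(BJ)/def2-SVP in the gas phase.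

What remains is the question of where along the way the saddle point sits. You read that from bond orders. One more convention comes with them: the charges are IAO charges and the bond orders are of Wiberg's kind, in the IAO basis, at B3LYP-D3(BJ)/def2-SVP. At the methyl end, C3-C7 has covered 43% of the way to its product bond order at the transition state. At the cyano end, C5-C9 has covered 32% of the way to its product bond order. Across both, the two forming bonds have made 38% of their change in bond order on average. Electron density has moved between the two molecules as well: partner A has given up 0.16 e of charge at the transition state, and partner B has taken up 0.16 e of charge at the transition state. As to the course of the changes, along the path the bonds change in one stage. Which leaves the place of the saddle point itself: the blind forecast that the transition state would be central does not hold: the transition state is early.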